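`O=[N+]([O-])[C@H]1[C@H](C(F)(F)F)[C@@H:5]2[CH:8]=[CH:1][C@H:6]1[C:9](=O)[O:4]2`

Two bonds have to break, C6-C9 and C5-O4, and no sigma bond has to form between atoms that start out unbonded in the reaction `O=[N+]([O-])[C@H]1[C@H](C(F)(F)F)[C@@H:5]2[CH:8]=[CH:1][C@H:6]1[C:9](=O)[O:4]2>>O=[C:9]=[O:4].O=[N+]([O-])[C@H]1[C@H](C(F)(F)F)[CH:5]=[CH:8][CH:1]=[CH:6]1`. The step drawn here, read from left to right, is a retro-Diels-Alder loss of carbon dioxide from the bicyclic adduct of a 2-pyrone and an alkene. The reactant is a bicyclic lactone in which the bridgehead carbons C5 and C6 are joined by three bridges of two atoms each. One bridge is the alkene unit, with C8 bonded to C5, C1 bonded to C6, and a double bond C1-C8 between them. The second is the lactone unit: C9, which bears a carbonyl oxygen, is bonded to C6, and O4 is bonded to C5 and to C9. The third consists of two saturated carbons, each with one hydrogen. The carbon bonded to C5 carries the trifluoromethyl group; the carbon bonded to C6 carries the nitro group, drawn with a positive nitrogen and a negative oxygen. C5 and C6 each bear one hydrogen. C9 departs with O4 and the carbonyl oxygen as carbon dioxide, in which O4-C9 rises to a double bond. The six remaining ring atoms make up a cyclohexadiene, the second product. In this ring, C6-C1 rises to a double bond, C8-C5 rises to a double bond, and C1-C8 drops to a single bond. Each barrier stands above the reactant at its lowest located minimum; nothing was optimised in a solvent model: the gas-phase geometries are kept, and the energy in such a model is computed on them as they are; every barrier here is an electronic energy at B3LYP-D3(BJ)/def2-SVP. For this step a barrier of 33.0 kcal/mol in the gas phase stands beside one of 31.8 kcal/mol in a conductor-like polarizable continuum model of acetonitrile, and the shift is -1.2 kcal/mol. In the class as counted, 400 steps, eight of ten shifts lie from -2.4 kcal/mol to -0.8 kcal/mol, around a median of -1.8 kcal/mol; this step belongs to those counted and lies within that span. With a further step of the class in view, the class's rule gives that step's barrier in the conductor-like model of acetonitrile as the one in the gas phase less 1.8 kcal/mol, the margin being 1.0 kcal/mol (so far does the span reach from its median); the margin tells how well the one medium's barrier can stand in for the other's, nothing on the continuum model's accuracy; with 1.0 kcal/mol of margin on 1.8 kcal/mol, eight cases of ten share the sign of the shift, while its size runs from -2.4 kcal/mol to -0.8 kcal/mol. Worked through for this step, 33.0 kcal/mol less 1.8 kcal/mol equals 31.2 kcal/mol; the calculation in the conductor-like model of acetonitrile gives 31.8 kcal/mol; the gap, 0.6 kcal/mol, lies inside the margin; with nothing taken off the gap would be 1.2 kcal/mol.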